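Let us stand at the board and read what is drawn: `O=C1CC[N+:5](=[CH2:2])[N-:8]1.Fc1cccc([C:9]#[CH:6])c1>>O=C1CC[N:5]2[CH2:2][CH:6]=[C:9](c3cccc(F)c3)[N:8]12`. The first partner is a five-membered ring with a carbonyl group in it. Two neighbouring nitrogens, N5 and N8, sit in that ring. N5 carries the formal positive charge and the methylene carbon C2 as a double-bonded group outside the ring, and two ring methylene groups link it to the carbonyl carbon. N8 carries the formal negative charge and sits directly on the carbonyl carbon. C2 has two hydrogens and nothing else beside N5. In the second partner, C6 is the alkyne carbon with the hydrogen, and C9 is the alkyne carbon with the fluorinated phenyl ring.

The step drawn here, read from left to right, is a 1,3-dipolar cycloaddition of an azomethine imine to an alkyne.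

Two bonds form, C2-C6 and N8-C9. C2-N5 drops to a single bond, and C6-C9 goes from the drawn triple bond to a double bond. The hydrogen-bearing alkyne carbon meets the methylene end, and the aryl-bearing alkyne carbon meets the nitrogen beside the carbonyl group. The drawn product holds two five-membered rings that share the nitrogen-nitrogen bond.

We fix our terms now: the setting, unless another is named: electronic energy, B3LYP-D3(BJ)/def2-SVP, the gas phase, with a barrier measured from the complex of the two partners. For the bonds, the bond orders are of Wiberg's kind, in the IAO basis.

Where on the path does the transition state lie? The transition state is reached at 28% of the stretch of the path in which the bonds change. At that saddle point the calculation lets us read C2 against C6 and N8 against C9: once 28% of the stretch of the path in which the bonds change lies behind, the electronic energy at B3LYP-D3(BJ)/def2-SVP in the gas phase has come to 13.5 kcal/mol above the complex of the two partners; C2-C6 measures 2.11 Å (bond order 0.38), N8-C9 measures 2.54 Å (0.16). The climb to this saddle point comes out as a 13.5 kcal/mol barrier in electronic energy above the complex of the two partners at B3LYP-D3(BJ)/def2-SVP in the gas phase. Beside it stands a 17.8 kcal/mol barrier in electronic energy above the complex of the two partners at ωB97M-V/def2-TZVP//B3LYP-D3(BJ)/def2-SVP in the gas phase.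

How far have the bond changes come at this saddle point? Judged by how far the bond changes have come at the transition state, 26% on average (under 40% early, over 60% late), the transition state is early; the per cent of the stretch says where it lies on the way, which is another measure. Which of C2-C6 and N8-C9 has come further there? C2-C6 is further along than N8-C9 at the transition state. And do these two bonds change together or one after the other? Along the path N8-C9 lags behind C2-C6. For the two forming bonds, C2-C6 has made half of its change by 35% of the stretch of the path in which the bonds change, and N8-C9 has made half of its change by 69% of that stretch.

Next we turn back to the atoms C2, C6, N8 and C9 on the computed path: once 76% of the stretch of the path in which the bonds change lies behind, the electronic energy at B3LYP-D3(BJ)/def2-SVP in the gas phase has come to 11.5 kcal/mol below the complex of the two partners; C2-C6 measures 1.55 Å (bond order 0.95), N8-C9 measures 1.93 Å (0.63). The path goes on beyond the point at 76% of that stretch: the energy there is still 38.3 kcal/mol above the minimum at the product end of the path. The calculation gives a reaction energy that comes to -49.8 kcal/mol in electronic energy between the minima at the two ends of the path at B3LYP-D3(BJ)/def2-SVP in the gas phase.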